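Look at `N[C:1](=O)[NH:4]O[CH:2]=[O:7]>>N[C:1](=O)[O:7][CH:2]1O[NH:4]1` and ask which bonds have to be made and broken among N4, C1, C2 and O7. In this step a carbon-nitrogen bond forms, a carbon-oxygen bond forms, a carbon-nitrogen bond breaks and a carbon-oxygen double bond becomes a single bond; the steps of its class, steps that start from one molecule, taken from two public data sets and computed anew, all share this pattern of bonds between the same elements. In the steps of one class the same bonds change and the same ones share an atom; the members have at most 9 non-hydrogen atoms.

What do you have in front of you? The reactant is an open chain with a urea unit at one end and a formate ester at the other. C1 carries an amino group, a carbonyl oxygen and N4. N4 bears one hydrogen and an unlabelled oxygen, and that oxygen leads on to C2. C2 bears one hydrogen and its double bond to O7. Which changes does the drawing ask of these atoms? N4-C2 forms, C1-O7 forms, N4-C1 breaks, and C2-O7 drops to a single bond. At the saddle point the reacting atoms N4, C1, O7 and C2 form a ring of four atoms. And what is new in the product? You find a three-membered ring of C2, N4 and the unlabelled oxygen. N4 now bears its hydrogen, C2 and that ring oxygen. C2 now bears O7, its hydrogen and both ring atoms. C1 now bears O7 in place of N4. You are looking at a carbamate.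

Measured from the minimum at the reactant end of the path, the two barriers share one level, B3LYP-D3(BJ)/def2-SVP in the gas phase, which also gave geometries and harmonic frequencies; in this class one molecule passes through the saddle point. To the electronic barrier is added the change in zero-point energy, the energy that a molecule's vibrations keep even at absolute zero. With zero-point energy the barrier of this step reads 65.5 kcal/mol, in electronic energy 67.9 kcal/mol: they differ by the correction, -2.4 kcal/mol. 104 steps of the class are counted: their median correction is -1.8 kcal/mol, and four of five run from -3.2 kcal/mol to -0.8 kcal/mol; this step's correction lies inside that range. On a further step of the class take 1.8 kcal/mol off the electronic barrier and keep a margin of 1.4 kcal/mol: that held in at least four of five counted steps. Tried on this step: 67.9 kcal/mol with 1.8 kcal/mol taken off comes to 66.1 kcal/mol; the calculation gives 65.5 kcal/mol: 0.6 kcal/mol off, inside the margin.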